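How high is the barrier of the step `CCC(=O)[C:3]1=[C:4](C(F)(F)F)[O:9][C:2](=[O:10])[C:5]1=[O:6]>>CCC(=O)[C:3]([C:4](C(F)(F)F)=[O:9])=[C:5]=[O:6].[C-:2]#[O+:10]`, and which numbers can rightly carry that name?

The bonds O9-C2 and C2-C5 have to break, and C2 and O10 leave as carbon monoxide. In that departing unit, C2-O10 rises to a triple bond. In the fragment that stays, O9-C4 rises to a double bond, C5-C3 rises to a double bond and C3-C4 drops to a single bond. The five-membered ring of the reactant opens, and one molecule becomes two. As drawn, from left to right, this step is a loss of carbon monoxide from a furan-2,3-dione to an alpha-oxoketene.

Three questions are open. How high is the saddle point on the way to these products? How does that height read in each kind of energy? From which minimum is it counted?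

To fix the terms, barriers are counted from the reactant at its lowest located minimum; unless something else is named they are given in electronic energy, in the gas phase, at ωB97M-V/def2-TZVP//B3LYP-D3(BJ)/def2-SVP. The calculation assigns this step a barrier in electronic energy above the reactant at its lowest located minimum at ωB97M-V/def2-TZVP//B3LYP-D3(BJ)/def2-SVP in the gas phase that comes to 25.6 kcal/mol.

Zero-point energy is the next term to bring in. With it, the step has a barrier in electronic energy with zero-point energy above the reactant at its lowest located minimum at ωB97M-V/def2-TZVP//B3LYP-D3(BJ)/def2-SVP in the gas phase that comes to 23.3 kcal/mol. Enthalpy comes next, and here the step shows a barrier in enthalpy above the reactant at its lowest located minimum at ωB97M-V/def2-TZVP//B3LYP-D3(BJ)/def2-SVP in the gas phase that comes to 23.8 kcal/mol. Free energy in its harmonic form brings a barrier in free energy (harmonic, 1 atm) above the reactant at its lowest located minimum at ωB97M-V/def2-TZVP//B3LYP-D3(BJ)/def2-SVP in the gas phase that comes to 23.1 kcal/mol. A separate treatment of the low modes yields a barrier in free energy (low modes after Grimme, 1 atm) above the reactant at its lowest located minimum at ωB97M-V/def2-TZVP//B3LYP-D3(BJ)/def2-SVP in the gas phase that comes to 23.0 kcal/mol.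

One choice remains on this ladder. A standard state is the reference condition, a fixed pressure for a gas or a fixed concentration for a dissolved species, to which a free energy is referred. With the concentration as reference, the harmonic treatment yields a barrier in free energy (harmonic, 1 M) above the reactant at its lowest located minimum at ωB97M-V/def2-TZVP//B3LYP-D3(BJ)/def2-SVP in the gas phase that comes to 23.1 kcal/mol. The treatment of the low modes, on the same reference, arrives at a barrier in free energy (low modes after Grimme, 1 M) above the reactant at its lowest located minimum at ωB97M-V/def2-TZVP//B3LYP-D3(BJ)/def2-SVP in the gas phase that comes to 23.0 kcal/mol.

The same ladder can also be read as single shifts away from the bare electronic energy. For the first rung, going from electronic energy to electronic energy with zero-point energy at B3LYP-D3(BJ)/def2-SVP in the gas phase lowers the barrier, counted from the reactant at its lowest located minimum, by 2.3 kcal/mol. For the enthalpy rung, going from electronic energy to enthalpy at B3LYP-D3(BJ)/def2-SVP in the gas phase lowers the barrier, counted from the reactant at its lowest located minimum, by 1.7 kcal/mol. For the free energy with its low modes treated apart, going from electronic energy to free energy (low modes after Grimme, 1 atm) at B3LYP-D3(BJ)/def2-SVP in the gas phase lowers the barrier, counted from the reactant at its lowest located minimum, by 2.6 kcal/mol.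

From where is the barrier counted? Only one molecule enters on the left, so there are no separated partners and no complex to choose between. One further count remains. The step also has a barrier in electronic energy above the minimum at the reactant end of the path at ωB97M-V/def2-TZVP//B3LYP-D3(BJ)/def2-SVP in the gas phase that comes to 24.8 kcal/mol.

Where does the step lead? The step shows a reaction energy in electronic energy between the minima at the two ends of the path at ωB97M-V/def2-TZVP//B3LYP-D3(BJ)/def2-SVP in the gas phase that comes to 6.6 kcal/mol. The calculation also reaches a reaction energy in electronic energy between the minima at the two ends of the path at B3LYP-D3(BJ)/def2-SVP in the gas phase that comes to 13.6 kcal/mol.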